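Student: This sulfur-bearing diene and this anhydride can join in four ways; which bonds does each path make, and how high is each barrier?

Tutor: Begin with the drawings. The diene is `CS/[CH:1]=[CH:2]/[CH:6]=[CH2:7]`. A methylthio group sits on C1, and C7 at the other end of the diene is a methylene end. The dienophile is `O=C1C[C:3](=[CH2:4])C(=O)O1`. Its C4 is a methylene end too, while C3 belongs to a five-membered anhydride ring, bonded to a ring carbonyl carbon and to the ring methylene.

The two molecules can line up in two ways. In the meta pairing, `CS/[CH:1]=[CH:2]/[CH:6]=[CH2:7].O=C1C[C:3](=[CH2:4])C(=O)O1>>CS[C@@H:1]1[CH:2]=[CH:6][CH2:7][C@:3]2(CC(=O)OC2=O)[CH2:4]1`, C7-C3 and C1-C4 form. In the ortho pairing, `CS/[CH:1]=[CH:2]/[CH:6]=[CH2:7].O=C1C[C:3](=[CH2:4])C(=O)O1>>CS[C@@H:1]1[CH:2]=[CH:6][CH2:7][CH2:4][C@:3]12CC(=O)OC2=O`, C7-C4 and C1-C3 form. In both pairings the reacting atoms make a ring of six atoms. C6-C2 rises to a double bond, while C7-C6 and C2-C1 drop to single bonds. C3-C4 drops to a single bond as well. Each pairing comes in an exo and an endo form. The four paths are exo meta, endo meta, exo ortho and endo ortho.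

What would one expect from the structures alone? The forecaster reasoned that the sulfur on C1 would concentrate the diene's largest orbital coefficient on C7. It reasoned that the carbonyl attached to C3 would concentrate the dienophile's lowest empty orbital on C4. The matched pairing should then join C7 to C4 and C1 to C3. The meta pairing would fight that polarization, and the forecaster expected that both meta paths would sit above both ortho paths. Within each pairing, the endo form should place the anhydride carbonyl over the central diene carbons C2 and C6. That contact would be forfeited in the exo form, and the forecaster expected that endo would sit below exo in each pairing. The forecaster expected that the barriers would rise from the endo ortho path through the exo ortho path and the endo meta path to the exo meta path.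

Unless something else is named, an energy here is an electronic energy at ωB97M-V/def2-TZVP on geometries from B3LYP-D3(BJ)/def2-SVP in the gas phase, and a barrier is counted from the separated molecules. The blind forecast that the barriers would rise in the order the endo ortho path, the exo ortho path, the endo meta path and the exo meta path holds as far as the calculation tells them apart: in rising order of the barrier in electronic energy above the separated molecules at ωB97M-V/def2-TZVP//B3LYP-D3(BJ)/def2-SVP in the gas phase: the endo ortho path, 10.6 kcal/mol, and the exo ortho path, 10.6 kcal/mol, about the same; the endo meta path, 16.5 kcal/mol, and the exo meta path, 16.5 kcal/mol, about the same.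

Now to the saddle points, one path at a time. Bond orders are Wiberg bond orders in the IAO basis, at B3LYP-D3(BJ)/def2-SVP. Start with the exo meta path: C7-C3 at the transition state of the exo meta path, 2.34 Å, is longer than C1-C4, 2.13 Å. On average the two forming bonds stand at 37% of their change in bond order at the transition state of the exo meta path. The endo meta path comes next: C1-C4 at the transition state of the endo meta path, 2.13 Å, is shorter than C7-C3, 2.32 Å. On average the two forming bonds stand at 37% of their change in bond order at the transition state of the endo meta path.

Turn to the exo ortho path, where C1-C3 at the transition state of the exo ortho path, 2.79 Å, is longer than C7-C4, 2.01 Å. At the transition state of the exo ortho path, C7-C4 is further along than C1-C3, and on average the two forming bonds stand at 32% of their change in bond order at the transition state of the exo ortho path. The endo ortho path forms the same two bonds: C1-C3 at the transition state of the endo ortho path, 2.74 Å, is longer than C7-C4, 2.02 Å. At the transition state of the endo ortho path, C1-C3 is less advanced than C7-C4, and on average the two forming bonds stand at 32% of their change in bond order at the transition state of the endo ortho path.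

How evenly do the two new bonds form in each path? In rising order of the synchronicity at the transition state: the exo ortho path, 0.47, and the endo ortho path, 0.48, about the same; the endo meta path, 0.84, and the exo meta path, 0.85, about the same. And where do the saddle points stand along the paths? The transition state is early in all four paths.

Now set the barriers side by side, beginning with the ortho pair. The barrier in electronic energy above the separated molecules at ωB97M-V/def2-TZVP//B3LYP-D3(BJ)/def2-SVP in the gas phase of the endo ortho path and that of the exo ortho path lie 0.0 kcal/mol apart, which counts as about the same. The exo ortho path and the endo ortho path lie too close to name a winner. Across the two pairings, the barrier in electronic energy above the separated molecules at ωB97M-V/def2-TZVP//B3LYP-D3(BJ)/def2-SVP in the gas phase of the endo meta path lies 5.9 kcal/mol above that of the exo ortho path. For the other meta path, the barrier in electronic energy above the separated molecules at ωB97M-V/def2-TZVP//B3LYP-D3(BJ)/def2-SVP in the gas phase of the exo meta path lies 5.9 kcal/mol above that of the exo ortho path. Over all four paths the calculation has a range of 5.9 kcal/mol between the lowest and the highest value of the barrier in electronic energy above the separated molecules at ωB97M-V/def2-TZVP//B3LYP-D3(BJ)/def2-SVP in the gas phase in the series.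

Then the products. The exo meta product `CS[C@@H]1C=CC[C@]2(CC(=O)OC2=O)C1` comes with a reaction energy on the exo meta path of -46.1 kcal/mol in electronic energy between the separate, relaxed molecules of the two sides at ωB97M-V/def2-TZVP//B3LYP-D3(BJ)/def2-SVP in the gas phase. The endo meta product `CS[C@@H]1C=CC[C@@]2(CC(=O)OC2=O)C1` comes with a reaction energy on the endo meta path of -46.3 kcal/mol in electronic energy between the separate, relaxed molecules of the two sides at ωB97M-V/def2-TZVP//B3LYP-D3(BJ)/def2-SVP in the gas phase. The exo ortho product `CS[C@@H]1C=CCC[C@]12CC(=O)OC2=O` comes with a reaction energy on the exo ortho path of -47.2 kcal/mol in electronic energy between the separate, relaxed molecules of the two sides at ωB97M-V/def2-TZVP//B3LYP-D3(BJ)/def2-SVP in the gas phase. The endo ortho product `CS[C@H]1C=CCC[C@]12CC(=O)OC2=O` comes with a reaction energy on the endo ortho path of -45.5 kcal/mol in electronic energy between the separate, relaxed molecules of the two sides at ωB97M-V/def2-TZVP//B3LYP-D3(BJ)/def2-SVP in the gas phase.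

One more set of barriers remains for you to compare with the ones above. The exo meta path has a 10.1 kcal/mol barrier in electronic energy above the separated molecules at B3LYP-D3(BJ)/def2-SVP in the gas phase on the exo meta path. The endo meta path has a 9.9 kcal/mol barrier in electronic energy above the separated molecules at B3LYP-D3(BJ)/def2-SVP in the gas phase on the endo meta path. The exo ortho path has a 1.2 kcal/mol barrier in electronic energy above the separated molecules at B3LYP-D3(BJ)/def2-SVP in the gas phase on the exo ortho path. The endo ortho path has a 1.5 kcal/mol barrier in electronic energy above the separated molecules at B3LYP-D3(BJ)/def2-SVP in the gas phase on the endo ortho path.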